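Groups on the reacting atoms, read straight off the drawing: `[CH:4]#[N+:2][S-:6].CCC[C:1]1=[CH:3]CCC1>>CCC[C@:1]12CCC[C@H:3]1[S:6][N:2]=[CH:4]2`. As drawn, from left to right, this step is a 1,3-dipolar cycloaddition of a nitrile sulfide to an alkene. The small molecule is a chain of three atoms, C4, N2 and S6. C4 carries one hydrogen and is joined to N2 by a triple bond. N2 has the formal plus charge and two neighbours, C4 and S6. S6 is terminal, has the formal minus charge and bears no substituent. The alkene partner is a cyclopentene with a propyl group on C1. C1 has no hydrogen: its neighbours are the propyl chain, a ring methylene and C3. C3 has one hydrogen and a ring methylene. So the two alkene carbons differ, one bearing the propyl chain and the other a hydrogen. Two bonds form: C4-C1, joining the nitrile carbon to the propyl-bearing carbon, and S6-C3, joining the sulfur to the carbon with the hydrogen. C4-N2 drops to a double bond, and C1-C3 drops to a single bond. The sulfur-nitrogen bond stays in place, and neither formal charge is left in the product. New in the product is a five-membered ring of C1, C4, N2, S6 and C3, fused to the carbocycle along C1-C3. C1 is now a quaternary carbon that keeps its propyl chain, C4 keeps its hydrogen, and C3 bears sulfur and hydrogen; C1 and C3 are both drawn as stereocentres. The geometries come from B3LYP-D3(BJ)/def2-SVP; the barriers, electronic energies in the gas phase, count from the separated molecules. 13.0 kcal/mol at B3LYP/def2-SVP, 5.1 kcal/mol at B3LYP-D3(BJ)/def2-SVP: this step's barrier moves by -7.9 kcal/mol between the two. In its class, 453 steps computed alike, the same change comes to -9.6 kcal/mol in the median and to between -11.5 kcal/mol and -7.5 kcal/mol in eight of ten: this step lies inside that span. What to allow for on a next step of this class computed alike: 2.1 kcal/mol around the barrier at B3LYP/def2-SVP with the class's median added, as in eight of ten or more of these steps. For this step the sum is 3.4 kcal/mol and the barrier at B3LYP-D3(BJ)/def2-SVP 5.1 kcal/mol: 1.7 kcal/mol apart, within the allowance.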